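What happens, bond by bond, in the step `Cl[C:6]1=[CH:1][CH2:11][CH2:8][CH:7]=[CH:3]1.O=C1OC(=O)[CH:5]=[CH:10]1>>Cl[c:6]1[cH:1][cH:11][cH:8][cH:7][cH:3]1.O=C1OC(=O)[CH2:5][CH2:10]1`, and how high is its barrier? H11-C10 and H8-C5 have to form, and H11-C11 and C8-H8 have to break. As drawn, from left to right, this step is a transfer of two hydrogens from a dihydroarene to an alkene, drawn as one step. Partner A is `Cl[C:6]1=[CH:1][CH2:11][CH2:8][CH:7]=[CH:3]1`, which bears C1, C3, C6, C7, C8, H8, C11 and H11, and partner B is `O=C1[CH:10]=[CH:5]C(=O)O1`, which bears C5 and C10.

Partner A is a six-membered ring carrying one chlorine. H11 sits on C11 and H8 on C8, and these two ring carbons are joined to each other. The chlorine stands on C6, which is joined to C1 and C3. C6-C1 and C7-C3 are the double bonds of the ring as drawn. Partner B is a five-membered ring. Its atoms C5 and C10 are neighbours joined by a double bond, and each of them carries one carbonyl group of the ring. H11 moves to C10 and H8 moves to C5. C10-C5 drops to a single bond. The products are `O=C1CCC(=O)O1` and `Clc1ccccc1`.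

How long are the four bonds at the saddle point? The optimised structure has 1.44 Å for H11-C10 and 1.52 Å for H8-C5 and 1.31 Å for H11-C11 and 1.27 Å for C8-H8 at the transition state. The bonds that break start at H11-C11 measuring 1.11 Å at the reactant end of the path and C8-H8 measuring 1.10 Å. The bonds that form arrive at H11-C10 measuring 1.10 Å at the product end of the path and H8-C5 measuring 1.10 Å.

The charges are IAO charges and the bond orders are of Wiberg's kind, in the IAO basis, at B3LYP-D3(BJ)/def2-SVP. How far has each bond come? H11-C10 stands at 41% of its change in bond order at the transition state, and H8-C5 stands at 35% of its change in bond order. On the side of partner A, H11-C11 stands at 43% of its change in bond order, and C8-H8 stands at 39% of its change in bond order. Where, then, does the saddle point lie between the two ends? On average the four forming and breaking bonds stand at 39% of their change in bond order, and the saddle point is early.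

What has the carbon skeleton done by this point? Partner B carries a C10-C5 bond order of 1.33 at the transition state. The ring of partner A has a C7-C3 bond order of 1.69, a C6-C1 bond order of 1.62 and a C11-C8 bond order of 1.13.

Does one hydrogen run ahead of the other? Along the path H11-C10 and H8-C5 change together, and along the path H11-C11 and C8-H8 change together. For the path as a whole, the path has a single stage, with a synchronicity of 0.95 at the transition state.

Which partner gives electrons? In the separate molecules, the gap from the HOMO of partner A to the LUMO of partner B at B3LYP-D3(BJ)/def2-SVP, 2.7 eV, is smaller than the gap from the HOMO of partner B to the LUMO of partner A at B3LYP-D3(BJ)/def2-SVP, 7.2 eV. Partner A has given up 0.27 e of charge at the transition state, and partner B has taken up 0.27 e of charge at the transition state.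

How high is the barrier, and where does the step end? Unless something else is named, an energy here is an electronic energy at ωB97M-V/def2-TZVP on geometries from B3LYP-D3(BJ)/def2-SVP in the gas phase, and a barrier is counted from the separated molecules. The calculation gives a 29.9 kcal/mol barrier in electronic energy above the separated molecules at ωB97M-V/def2-TZVP//B3LYP-D3(BJ)/def2-SVP in the gas phase. The step ends at a -38.0 kcal/mol reaction energy in electronic energy between the separate, relaxed molecules of the two sides at ωB97M-V/def2-TZVP//B3LYP-D3(BJ)/def2-SVP in the gas phase.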